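`Cl[C:1]#[N+:5][O-:4].CC[CH:2]=[S:6]`

A chlorine atom sits on C1 of the nitrile oxide `Cl[C:1]#[N+:5][O-:4]`, whose chain runs from C1 through a triple bond to N5 and on to O4, with a positive formal charge on N5 and a negative one on O4. An ethyl group and a hydrogen sit on C2 of the thioaldehyde `CC[CH:2]=[S:6]`, and C2 is double-bonded to S6. The methylene of that ethyl group is the carbon next to C2. The two molecules join at both ends of their reacting units, and two bonds form in the same step: C1-S6 forms at the chlorine-bearing carbon, and O4-C2 forms at the ethyl-bearing carbon. C1-N5 drops to a double bond, S6-C2 drops to a single bond, and the formal charges on N5 and O4 disappear. The product `CC[C@H:2]1[O:4][N:5]=[C:1](Cl)[S:6]1` holds a new ring of five atoms, in which C1 bears chlorine, and C2 is a stereocentre bearing the ethyl group, hydrogen, O4 and S6.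

As drawn, this reaction is a 1,3-dipolar cycloaddition of a nitrile oxide to a thiocarbonyl group; a card (a summary in numbers, counted over reactions of one class) of that class is counted over 34 such reactions that we have computed ourselves; all of them pair a nitrile oxide with thioformaldehyde, a thioaldehyde whose thioformyl group stands on a saturated carbon or an aromatic ring, or a thioketone; their size: 5 to 10 non-hydrogen atoms in all. All energies here are electronic, at ωB97M-V/def2-TZVP//B3LYP-D3(BJ)/def2-SVP in the gas phase, and a barrier is measured from the separated molecules. The card's median barrier is 2.5 kcal/mol, and eight of ten of its barriers lie between 0.9 kcal/mol and 5.2 kcal/mol. For a member left out, the estimate by the others' median lies 1.2 kcal/mol from its calculated barrier on the mean; it comes within two kcal/mol for 79% of the members. For this reaction the estimate, the median of the other members, is 2.6 kcal/mol. Calculated, this reaction's barrier is 1.0 kcal/mol. The range of eight in ten of the card's barriers has this one at its lower edge, within 0.1 kcal/mol of that end. 1.6 kcal/mol too high: so the estimate came out, a miss larger than the card's mean error of 1.2 kcal/mol. At the saddle point, for C1-S6 eight of ten of the card's reactions have 2.45 Å to 2.55 Å, the card estimates 2.49 Å, and the calculation gives 2.56 Å; for O4-C2 eight of ten of the card's reactions have 2.28 Å to 2.46 Å, the card estimates 2.36 Å, and the calculation gives 2.47 Å.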